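Which bonds change in this step, and what barrier does it have?

Read the groups off the drawing: `C[Si](C)(C)C[C:4]#[N+:7][N-:3]/[CH:8]=[N:2]/C>>C[Si](C)(C)C[c:4]1[n:2](C)[cH:8][n:3][n:7]1`. The step drawn here, read from left to right, is a ring closure of an N-imidoyl nitrile imine to a 4H-1,2,4-triazole.

C4 carries a trimethylsilylmethyl group and is joined to N7 by a triple bond. N7 bears a formal positive charge, and its neighbour N3 bears a formal negative charge. N3 is attached to C8, a carbon with one hydrogen, and C8 is double-bonded to N2, which carries a methyl group. The open chain runs C4, N7, N3, C8, N2, with C4 and N2 at its two ends. The new bond joins those ends: C4-N2 forms. In a drawing of the product with localised bonds, C8-N2 drops to a single bond, N3-C8 rises to a double bond, and C4-N7 is a double bond in place of the triple one. The product is a neutral five-membered ring. In it, N2 bears the methyl group and the bond to C4, and C4 bears the trimethylsilylmethyl group.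

In this class one molecule passes through the saddle point; level, geometries and harmonic frequencies: B3LYP-D3(BJ)/def2-SVP, gas phase; both barriers count from the reactant at its lowest located minimum. At absolute zero the vibrations still hold energy, the zero-point energy; its change up to the saddle point corrects the electronic barrier. -0.8 kcal/mol: that is the correction of this step, whose barrier is 9.6 kcal/mol in electronic energy and 8.8 kcal/mol with zero-point energy. A median correction of -0.5 kcal/mol comes from 65 counted steps of the class; the range -0.6 kcal/mol to -0.4 kcal/mol covers four of five; the step told here lies under that range. Take 0.5 kcal/mol off a further step's electronic barrier to estimate its barrier with zero-point energy; of the class's counted steps at least four in five lay within the margin, 0.1 kcal/mol. 9.6 kcal/mol less 0.5 kcal/mol leaves 9.1 kcal/mol; computed: 8.8 kcal/mol; the gap, 0.3 kcal/mol, lies outside the margin.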